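The forecaster could see the two drawn structures, the list of bonds that change, and the method to be used. It could see no energy, no distance and no bond order. The starting material is `[H]/[N:7]=[CH:5]/[C:2]1(C)C(O)N[C:9]1=O`. A four-membered ring holds C2, the carbonyl carbon C9, a ring nitrogen and the carbon that bears the hydroxyl group. C2 also bears a methyl group and the side chain made of C5 and N7, which are drawn with a double bond between them. The product is `C[C:2]1=[CH:5][NH:7][C:9](=O)NC1O`, a six-membered ring. On the way there N7-C9 forms and C9-C2 breaks. In effect the carbonyl carbon moves from C2 to N7, and the side chain becomes part of the ring.

The forecaster reasoned that opening the small ring should set energy free and that the product should profit from its new conjugated framework. It expected the step to be clearly favourable in energy. Against this, the forecaster pictured an awkward bridged arrangement, in which the moving carbonyl carbon would have to keep partial bonds to both ends of the three-atom unit. It also thought that the amide bonding at the carbonyl carbon would be partly disturbed on the way. Weighing the two sides, the forecaster expected a barrier below that of an ordinary shift of this kind. The forecaster argued that the favourable energy balance should place the transition state in the middle of the path. It guessed that the breaking bond would be clearly stretched and that the forming bond would still be somewhat the longer of the two.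

Now to the geometry of the saddle point, where the reacting atoms C2, C5, N7 and C9 form a ring of four atoms. The optimised structure has N7-C9 at 1.91 Å at the transition state. The forecast of 2.10 Å for N7-C9 is 0.19 Å longer than the calculated value. For reference, the finished bond appears as N7-C9 at 1.39 Å at the product end of the path. The bond that goes starts as C9-C2 at 1.57 Å at the reactant end of the path, and the saddle point shows C9-C2 at 2.15 Å at the transition state. On this distance, the forecast of 2.00 Å for C9-C2 is 0.15 Å shorter than the calculated value and counts as a hit. However, the guess that the forming bond would be the longer of the two does not hold.

How far have the bonds changed at that point? A word on definitions: the bond orders are of Wiberg's kind, in the IAO basis and the charges are IAO charges, at B3LYP-D3(BJ)/def2-SVP. The new link carries a bond order of 0.43 for N7-C9 at the transition state, and the old one keeps a bond order of 0.37 for C9-C2. In terms of progress, N7-C9 has covered 38% of the way to its product bond order, while C9-C2 has covered 58% of the way to its product bond order. For the pair, the two forming and breaking bonds have made 48% of their change in bond order on average. The side chain takes part as well, with a bond order of 1.20 for C2-C5 and a bond order of 1.71 for N7-C5. As to where the saddle point sits, the blind forecast that the transition state would be central holds: this is a central transition state. Along the path the bonds change in one stage.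

What remains is the height of the climb and the energy balance. The convention is this: unless something else is named, an energy here is an electronic energy at ωB97M-V/def2-TZVP on geometries from B3LYP-D3(BJ)/def2-SVP in the gas phase, and a barrier is counted from the minimum at the reactant end of the path. From one end of the path to the other the calculation finds a -28.8 kcal/mol reaction energy in electronic energy between the minima at the two ends of the path at ωB97M-V/def2-TZVP//B3LYP-D3(BJ)/def2-SVP in the gas phase. The shift of the carbonyl carbon costs a barrier in electronic energy above the minimum at the reactant end of the path at ωB97M-V/def2-TZVP//B3LYP-D3(BJ)/def2-SVP in the gas phase that comes to 54.4 kcal/mol. The blind forecast of 30.0 kcal/mol for the barrier in electronic energy above the minimum at the reactant end of the path at ωB97M-V/def2-TZVP//B3LYP-D3(BJ)/def2-SVP in the gas phase lies 24.4 kcal/mol under the calculated value.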